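A benzyl group stands on one end of a sulfur-sulfur link, and a pyridine ring stands on the other, joined through the ring carbon opposite its nitrogen: `c1ccc([CH2:7][S:5][S@:6](c2ccncc2)=[O:3])cc1>>c1cc([S:6][OH:3])ccn1.c1ccc([CH:7]=[S:5])cc1`. The step drawn here, read from left to right, is a syn elimination of a thiosulfinate over five centres, giving a thiocarbonyl compound and a sulfenic acid. C7 is the benzylic carbon, and it carries the phenyl ring, H7, a second hydrogen and S5. S5 has two neighbours as drawn, C7 and S6. S6 is the sulfinyl sulfur, bearing the doubly bonded oxygen O3 and the pyridine ring, and the drawing gives this sulfur a defined configuration. Neither ring carries a further substituent, and no atom carries a formal charge. The atoms to watch are O3 on S6 and H7 on C7, with S5 linking those two centres. H7-C7 breaks and H7-O3 forms, which takes H7 from the benzylic carbon to the oxygen. S5-S6 breaks, which separates the molecule into two pieces. C7-S5 rises to a double bond. One product is the sulfenic acid, where S6 now bears the pyridine ring and a single bond to O3, and O3 bears the former H7; S6 is no longer a stereocentre. The other product is the thiocarbonyl compound, where C7 bears the phenyl ring, one hydrogen and a doubly bonded S5. Both barriers are electronic energies in the gas phase, counted from the reactant at its lowest located minimum, on geometries from B3LYP-D3(BJ)/def2-SVP. This step's barrier reads 24.0 kcal/mol at M06-2X/def2-TZVP and 26.2 kcal/mol at ωB97M-V/def2-TZVP, a move by +2.2 kcal/mol. The median move among 96 steps of its class computed alike is +2.1 kcal/mol; eight of ten are found in the span from +1.8 kcal/mol to +2.2 kcal/mol: this step lies at the upper edge of that span. For a next step of this class computed alike, add the class's median to its barrier at M06-2X/def2-TZVP and allow 0.3 kcal/mol either way for the barrier at ωB97M-V/def2-TZVP: eight of ten or more of the steps counted came within the allowance. Before anything is added, this step's two barriers stand 2.2 kcal/mol apart; the sum comes to 26.1 kcal/mol with the median, 0.1 kcal/mol away: within the allowance. This step is not among the 96 steps counted.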